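A cyclopropyl group sits next to the reacting atoms in each of the two molecules on the left of this drawing: `C1CC1[CH2:7][OH:3].C1CC1[N:9]=[CH2:8]>>C1CC1[CH:7]=[O:3].C1CC1[NH:9][CH3:8]`. As drawn, from left to right, this step is an uncatalysed transfer of two hydrogens from an alcohol to an imine. The alcohol `[OH:3][CH2:7]C1CC1` is cyclopropylmethanol. Its carbon C7 carries the cyclopropyl group, the oxygen O3, the hydrogen H7 and one further hydrogen, and O3 carries H3. The imine `[CH2:8]=[N:9]C1CC1` has its double bond between N9 and C8. N9 carries the cyclopropyl group directly, and C8 is a methylene end with two hydrogens. H7 passes from C7 to C8: H7-C7 breaks and H7-C8 forms. H3 passes from O3 to N9: O3-H3 breaks and H3-N9 forms. C7-O3 rises to a double bond, and the product on that side is the aldehyde `[O:3]=[CH:7]C1CC1`. C8-N9 drops to a single bond, and the product on that side is the amine `[CH3:8][NH:9]C1CC1`, in which N9 carries the former H3 and C8 is a methyl group that includes H7. The geometries are those optimised in the gas phase, and a solvent model enters by single-point energies on them; as its zero a barrier has the separated molecules; all barriers rest on electronic energies from B3LYP-D3(BJ)/def2-SVP. The barrier of this step is 20.3 kcal/mol in the gas phase, 21.2 kcal/mol in a conductor-like polarizable continuum model of acetonitrile: the change of medium shifts the barrier by +0.9 kcal/mol. Among the steps counted for the class, 167 in all, the median shift of the barrier is +1.3 kcal/mol; eight of ten lie between +0.6 kcal/mol and +1.9 kcal/mol; this step, itself counted, lies within that span. Turning to a further step of this class, the estimate of the barrier in the conductor-like model of acetonitrile is the value in the gas phase plus 1.3 kcal/mol, the margin being 0.7 kcal/mol (so far does the span reach from its median); the margin speaks of the shift alone and leaves open whether the continuum model is right; more than half of the median shift is margin here (0.7 kcal/mol of 1.3 kcal/mol): the direction carries to a further step, the size much less so. Carried out on this step, the rule gives 20.3 kcal/mol plus 1.3 kcal/mol, that is 21.6 kcal/mol; the calculation in the conductor-like model of acetonitrile gives 21.2 kcal/mol, a distance of 0.4 kcal/mol, inside the margin; with nothing added the gap would be 0.9 kcal/mol. With the geometries unchanged, a better level, ωB97M-V/def2-TZVP, gives this step a gas-phase barrier of 31.3 kcal/mol.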